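`CC[N+:4](=[CH2:3])[O-:7].N#C/[CH:1]=[CH:2]\C#N`

Both reactions share one alkene, `N#C/[CH:1]=[CH:2]\C#N`, with a cyano group on each of its carbons, C1 and C2. Both also share one reacting skeleton in the other molecule: a methylene carbon C3 doubly bonded to a formally positive nitrogen N4, which also carries a formally negative oxygen O7. The ethyl member is drawn as `CC[N+:4](=[CH2:3])[O-:7].N#C/[CH:1]=[CH:2]\C#N>>CC[N:4]1[CH2:3][C@H:1](C#N)[C@H:2](C#N)[O:7]1`, and the phenyl member in the same way as `c1ccc([N+:4](=[CH2:3])[O-:7])cc1.N#C/[CH:1]=[CH:2]\C#N>>N#C[C@@H:1]1[CH2:3][N:4](c2ccccc2)[O:7][C@@H:2]1C#N`. In each, two bonds form, C3-C1 and O7-C2, and a ring of five atoms closes through N4. C3-N4 and C1-C2 each drop to a single bond.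

One thing differs: the group on N4, ethyl in `[CH2:3]=[N+:4]([O-:7])CC` and phenyl in `[CH2:3]=[N+:4]([O-:7])c1ccccc1`. N4 keeps all three of its neighbours and takes part in neither forming bond, while its neighbours C3 and O7 each take part in one. The varied group therefore sits next to the atoms that gain a bond, on the middle atom of the dipole. What does exchanging this group do to the barrier? Does the exchange touch the progress of C3-C1 or of O7-C2 at the transition state? And where does each step end?

For the energies, the level is ωB97M-V/def2-TZVP//B3LYP-D3(BJ)/def2-SVP in the gas phase, the energies are given in electronic energy and a barrier is counted from the separated molecules, unless something else is named. In the calculation, going from the ethyl member to the phenyl member lowers the barrier in electronic energy above the separated molecules at ωB97M-V/def2-TZVP//B3LYP-D3(BJ)/def2-SVP in the gas phase by 3.3 kcal/mol, from 7.5 kcal/mol to 4.2 kcal/mol.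

Now the two saddle points. The ethyl member reaches an exo transition state, and the phenyl member an exo transition state as well. C3-C1 joins the carbon end of the dipole to the alkene, and O7-C2 joins its oxygen end. How far has each of them come in the two members, and how evenly? Here, by bond order is meant the Wiberg bond order in the IAO basis, at B3LYP-D3(BJ)/def2-SVP. On these counts, the two members are about the same in the mean share of their change in bond order that the two forming bonds have made, the share of its change in bond order that C3-C1 has made, the share of its change in bond order that O7-C2 has made and the synchronicity, all at the transition state. Along the path, the transition state is central in both members.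

The step closes on the ring compounds `CCN1C[C@H](C#N)[C@H](C#N)O1` and `N#C[C@@H]1CN(c2ccccc2)O[C@@H]1C#N`. For these end points, the reaction energy in electronic energy between the separate, relaxed molecules of the two sides at ωB97M-V/def2-TZVP//B3LYP-D3(BJ)/def2-SVP in the gas phase for the phenyl member, -33.2 kcal/mol, is lower than that for the ethyl member, -30.4 kcal/mol.

A second comparison of barriers comes from the method behind the geometries: the barrier in electronic energy above the separated molecules at B3LYP-D3(BJ)/def2-SVP in the gas phase for the phenyl member, -0.8 kcal/mol, is lower than that for the ethyl member, 3.6 kcal/mol.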